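The drawing `[CH2:3]=[CH:8][CH:6]=[CH2:4].C/[N:2]=[CH:1]/C1CCC1>>C[N:2]1[CH2:4][CH:6]=[CH:8][CH2:3][C@@H:1]1C1CCC1` shows a methyl group on N2, a cyclobutyl group on C1, and hydrogen alone on the diene carbons C3, C8, C6 and C4. C3-C1 and C4-N2 are the two bonds that form, and a six-membered ring containing N2 closes. C1-N2 drops to a single bond, C3-C8 and C6-C4 each drop to a single bond, and C8-C6 rises to a double bond.

The step drawn here, read from left to right, is a hetero-Diels-Alder reaction of a diene with a heterodienophile.

The forecaster reasoned that the methyl and cyclobutyl groups would do nothing helpful for the orbitals of either partner. With a bare diene, the orbital match should be poor. The barrier should then stand above that of the parent all-carbon reaction of the diene with a simple alkene. The forecaster thought the carbon-nitrogen double bond harder to break partially than a carbon-carbon one. For the overall change, the forecaster reasoned that three pi bonds would be traded for two sigma bonds and one new pi bond. The forecaster argued that the stronger carbon-nitrogen pi bond and the weaker new carbon-nitrogen single bond should make the drop smaller than in the all-carbon case.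

Here the level is ωB97M-V/def2-TZVP//B3LYP-D3(BJ)/def2-SVP in the gas phase, energies are told in electronic energy and a barrier is measured from the separated molecules, save where something else is named. This step's numbers are for its endo transition state, which lies above the exo one. The calculation finds a 25.7 kcal/mol barrier above the separated molecules, in electronic energy at ωB97M-V/def2-TZVP//B3LYP-D3(BJ)/def2-SVP in the gas phase. The blind forecast of 31.0 kcal/mol for the barrier in electronic energy above the separated molecules at ωB97M-V/def2-TZVP//B3LYP-D3(BJ)/def2-SVP in the gas phase came out 5.3 kcal/mol too high.

Zero-point energy comes next, with a 27.8 kcal/mol barrier above the separated molecules, in electronic energy with zero-point energy at ωB97M-V/def2-TZVP//B3LYP-D3(BJ)/def2-SVP in the gas phase. Enthalpy brings a 26.7 kcal/mol barrier above the separated molecules, in enthalpy at ωB97M-V/def2-TZVP//B3LYP-D3(BJ)/def2-SVP in the gas phase. The step to free energy opens with a 41.1 kcal/mol barrier above the separated molecules, in free energy (harmonic, 1 atm) at ωB97M-V/def2-TZVP//B3LYP-D3(BJ)/def2-SVP in the gas phase. The treatment of the low modes then gives a 41.2 kcal/mol barrier above the separated molecules, in free energy (low modes after Grimme, 1 atm) at ωB97M-V/def2-TZVP//B3LYP-D3(BJ)/def2-SVP in the gas phase. For a dissolved species, the standard state of a free energy is the fixed reference concentration at which that free energy is quoted, here a molar concentration in place of a fixed gas pressure. On that footing the calculation arrives at a 39.2 kcal/mol barrier above the separated molecules, in free energy (harmonic, 1 M) at ωB97M-V/def2-TZVP//B3LYP-D3(BJ)/def2-SVP in the gas phase. Its counterpart with treated low modes is a 39.3 kcal/mol barrier above the separated molecules, in free energy (low modes after Grimme, 1 M) at ωB97M-V/def2-TZVP//B3LYP-D3(BJ)/def2-SVP in the gas phase.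

The same structures can also be carried to other levels: on the geometries optimised at B3LYP-D3(BJ)/def2-SVP, the saddle point's and those of the minima on both sides, the barrier in electronic energy above the separated molecules in the gas phase comes to 20.0 kcal/mol at B3LYP-D3(BJ)/def2-SVP, 30.7 kcal/mol at B3LYP/6-31G(d), 22.9 kcal/mol at M06-2X/6-311+G(d,p), 23.3 kcal/mol at ωB97X-D/def2-SVP and 25.7 kcal/mol at ωB97M-V/def2-TZVP. Each of these stands in its own relation to the level of the geometries. In electronic energy in the gas phase, the change from B3LYP-D3(BJ)/def2-SVP to B3LYP/6-31G(d)//B3LYP-D3(BJ)/def2-SVP raises the barrier, counted from the separated molecules, by 10.7 kcal/mol. Likewise, in electronic energy in the gas phase, the change from B3LYP-D3(BJ)/def2-SVP to M06-2X/6-311+G(d,p)//B3LYP-D3(BJ)/def2-SVP raises the barrier, counted from the separated molecules, by 2.9 kcal/mol, and in electronic energy in the gas phase, the change from B3LYP-D3(BJ)/def2-SVP to ωB97X-D/def2-SVP//B3LYP-D3(BJ)/def2-SVP raises the barrier, counted from the separated molecules, by 3.3 kcal/mol.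

Continuum solvent enters last. At B3LYP-D3(BJ)/def2-SVP, in electronic energy, a conductor-like polarizable continuum model of acetonitrile in place of the gas phase raises the barrier, counted from the separated molecules, by 1.1 kcal/mol, while at B3LYP-D3(BJ)/def2-SVP, in electronic energy, the SMD (solvation model based on density) continuum model of acetonitrile in place of the gas phase moves the barrier, counted from the separated molecules, by 0.4 kcal/mol: the two values count as about the same. Turning to toluene, at B3LYP-D3(BJ)/def2-SVP, in electronic energy, a conductor-like polarizable continuum model of toluene in place of the gas phase moves the barrier, counted from the separated molecules, by 0.6 kcal/mol: the two values count as about the same, and at B3LYP-D3(BJ)/def2-SVP, in electronic energy, the SMD (solvation model based on density) continuum model of toluene in place of the gas phase moves the barrier, counted from the separated molecules, by 0.5 kcal/mol: the two values count as about the same.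

The step leads to the product `CN1CC=CC[C@@H]1C1CCC1`. The path ends on a reaction energy of -31.2 kcal/mol between the minima at the two ends of the path, in electronic energy at ωB97M-V/def2-TZVP//B3LYP-D3(BJ)/def2-SVP in the gas phase. It also carries a reaction energy of -29.6 kcal/mol between the minima at the two ends of the path, in electronic energy at B3LYP-D3(BJ)/def2-SVP in the gas phase. The step closes with a reaction energy of -32.7 kcal/mol between the separate, relaxed molecules of the two sides, in electronic energy at ωB97M-V/def2-TZVP//B3LYP-D3(BJ)/def2-SVP in the gas phase. As for the overall energy change, the blind forecast of -26.0 kcal/mol for the reaction energy in electronic energy between the separate, relaxed molecules of the two sides at ωB97M-V/def2-TZVP//B3LYP-D3(BJ)/def2-SVP in the gas phase came out 6.7 kcal/mol too high.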